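The bonds at stake appear in this step: `[Pd:5](<-[C:3]1N(CCN1c1c(C)cc(cc1C)C)c1c(cc(cc1C)C)C)([CH2:6][CH2:1]c1cccc(Cl)c1Cc1c(O)nc(-c2ccccn2)nc1C)[Cl:4]>>[PdH:5]<-1([Cl:4])(<-[CH2:6]=[CH:1]1c1cccc(Cl)c1Cc1c(O)nc(nc1C)-c1ncccc1)<-[C:3]1N(c2c(cc(cc2C)C)C)CCN1c1c(C)cc(cc1C)C`

In the drawing Pd5-H1 forms while C1-H1 breaks; C1 joins Pd5 as part of the bound alkene. The step is the loss of a beta hydrogen from a palladium alkyl to the metal. The ligands of Pd5 at the start include a dimesityl imidazolidinylidene carbene and chloride. The aryl ring on C1 bears a chloro group and, beside it, a methylene link to a pyrimidine ring with hydroxy, methyl and pyridyl groups. The structures and energies come from the neural network potential OrbMol v2. Though it is not drawn, at the start H1 and C1 are already held by Pd5, an agostic contact. At the start C6 stands across Pd5 from C3, at the end the former H1 from Cl4, and no rearranged form was calculated.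

The forecast saw the kind of step, the drawing and a short note on the start, and no number. It took the start for a held complex in which C1-H1 already leaned into the open site of palladium, and it looked for a short, almost level move with a small barrier, as no ligand had to leave and no new site had to open. It reasoned that C6 and the carbene C3, two strong donors facing each other, weakened the palladium-alkyl bond, that a weaker alkene donor relieved this tension, and that the place opposite chloride suited a hydride. It granted the styrene-like alkene some conjugation, limited by the neighbouring pyrimidinylmethyl group twisting the ring, and judged that the mesityl arms favoured neither side. Breaking the held carbon-hydrogen bond seemed to cost a little more than the new contacts returned, which made the step slightly uphill in its view. It placed the saddle late, with hydrogen near a true hydride distance from palladium and the carbon-hydrogen bond stretched well beyond its held value.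

The calculation then gave the path itself. C1-H1 goes from 1.21 Å at the outset to 1.63 Å at the top. The guess for C1-H1 in the transition structure, 1.48 Å, ended up 0.15 Å too short. Pd5-H1 goes from 1.58 Å at the top to 1.54 Å at the finish. The guess of 1.60 Å for Pd5-H1 in the transition structure turned out 0.02 Å too long. Pd5-C1 runs from 2.31 Å at the outset to 2.26 Å at the top. At the outset Pd5-C6 is 2.01 Å, at the top 2.11 Å, at the finish 2.28 Å, and C6-C1 comes to 1.41 Å at the top, against 1.48 Å at the outset and 1.36 Å at the finish. Pd5-C3 is 2.11 Å at the outset, 2.05 Å at the top and 1.99 Å at the finish, and at the outset Pd5-Cl4 is 2.33 Å, at the top 2.38 Å, at the finish 2.42 Å.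

OrbMol v2 was fitted to ωB97M-V/def2-TZVPD, and a small network taught at that level on like steps corrected its electronic energies. Electronic energies hold no zero-point energy, while a hydrogen moves in this step. Barriers start from the starting minimum, in gas-phase electronic energy. The path crosses a barrier that comes to 1.7 kcal/mol. The barrier is that of one initial conformer. The guess of 5.0 kcal/mol for the barrier was 3.3 kcal/mol too high. The step ends 3.6 kcal/mol below its start. The guess for the end minus the start, 2.5 kcal/mol, lay 6.1 kcal/mol too high. In one direction, forward or back, the barrier is near the error of the method.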